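I start with what is drawn. The first reaction is `C[N:5]([CH2:3][CH:4]=[CH2:6])[C:1](c1ccccn1)=[CH2:7]>>C/[N:5]=[C:1](/c1ccccn1)[CH2:7][CH2:6][CH:4]=[CH2:3]`. N5 carries a methyl group and an allyl chain, joined through C3. C1 carries N5, a methylene end C7, and one more group. That group is what varies: a 2-pyridyl ring in one member, a propyl chain in the other, whose reactant is `C=CCN(C)C(=C)CCC`.

Now the bonds. C7-C6 forms. N5-C3 breaks. C1-N5 rises to a double bond. C7-C1 drops to a single bond. C3-C4 rises to a double bond, and C4-C6 drops to a single bond. The atoms C1, N5, C3, C4, C6 and C7 make a boat ring of six atoms at the transition state in both members. So the varied group stands directly on a reacting atom. C1 forms no new bond and breaks none, yet both of its bonds in the chain change order.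

What would that group do? The forecaster reasoned that the ring on C1 could conjugate with the developing system, and that it would spread out any spin or charge. The forecaster argued that a propyl group would offer no such delocalization. The forecaster thought the reactant would also be lowered by conjugation, and that this would blunt the effect. The forecaster concluded that the 2-pyridyl member should have the lower barrier. It guessed a figure for the gap as well.

I need a convention for the energies. Unless something else is named, an energy here is an electronic energy at ωB97M-V/def2-TZVP on geometries from B3LYP-D3(BJ)/def2-SVP in the gas phase, and a barrier is counted from the reactant at its lowest located minimum. The blind forecast that the 2-pyridyl member would have the lower barrier holds: the barrier in electronic energy above the reactant at its lowest located minimum at ωB97M-V/def2-TZVP//B3LYP-D3(BJ)/def2-SVP in the gas phase for the 2-pyridyl member, 43.1 kcal/mol, is lower than that for the propyl member, 47.0 kcal/mol. As for the size of the gap, the blind forecast of 2.0 kcal/mol for the gap by which the 2-pyridyl member would lie below the other, both barriers taken in electronic energy above the reactant at its lowest located minimum at ωB97M-V/def2-TZVP//B3LYP-D3(BJ)/def2-SVP in the gas phase, came out 1.9 kcal/mol too small, which counts as a hit. From one member to the other, the barrier in electronic energy above the reactant at its lowest located minimum at ωB97M-V/def2-TZVP//B3LYP-D3(BJ)/def2-SVP in the gas phase of the propyl member lies 3.9 kcal/mol above that of the 2-pyridyl member.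

I commit to that and go to the transition states. The charges are IAO charges and the bond orders are of Wiberg's kind, in the IAO basis, at B3LYP-D3(BJ)/def2-SVP. N5 and C7 are both joined to C1. So the breaking bond and the forming bond each start one atom from the varied group. I take the 2-pyridyl member now. N5-C3 is further along than C7-C6 at the transition state of the 2-pyridyl member. Then the propyl member. N5-C3 is further along than C7-C6 at the transition state of the propyl member.

Where on the path do these saddle points sit? The transition state is central in both members. What about the progress of the bonds, the charges on the reacting atoms and the synchronicity? The two members are about the same in the mean share of their change in bond order that the two forming and breaking bonds have made, the charge on C7, the charge on N5, the charge on C3, the charge on C6 and the synchronicity, all at the transition state.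

Where does each step end? The reaction energy in electronic energy between the separate, relaxed molecules of the two sides at ωB97M-V/def2-TZVP//B3LYP-D3(BJ)/def2-SVP in the gas phase for the propyl member, -7.5 kcal/mol, is higher than that for the 2-pyridyl member, -10.2 kcal/mol.

One check remains, on the method that made the geometries. The barrier in electronic energy above the reactant at its lowest located minimum at B3LYP-D3(BJ)/def2-SVP in the gas phase for the 2-pyridyl member, 37.0 kcal/mol, is lower than that for the propyl member, 41.8 kcal/mol.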